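I start with what is drawn. The reactant is `C#Cc1c[cH:8][n:7][nH]1`. It is a five-membered ring with two adjacent nitrogen atoms. One of them already carries a hydrogen. The other is N7, and it carries none. C8 is the ring carbon bonded directly to N7, and it holds H8. An ethynyl group sits on the ring carbon next to the hydrogen-bearing nitrogen, on the other side of the ring from C8.

Now the product, `[CH+]=C=C1C=[C-:8][NH:7]N1`. The former H8 stands on N7. C8 is drawn with a negative formal charge. The terminal carbon of the former ethynyl group is drawn with a positive formal charge, in a chain of cumulated double bonds leading into the ring. Two bonds change. C8-H8 breaks. N7-H8 forms. C8 and N7 are neighbours, so H8, C8 and N7 make a ring of three atoms at the transition state.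

What would one expect from this alone? The forecaster reasoned that a hydrogen bridging two adjacent atoms should sit at an awkward angle with poorly aligned orbitals. It reasoned that the ring's special stabilization would be given up for a charge-separated product. The forecaster thought the carbanion at C8 would find no relief from the ethynyl group. From all this it expected a costly shift, of the size it held typical for carbon-to-nitrogen hydrogen shifts in such rings. The forecaster judged the product to lie well above the reactant, so it expected a late transition state. It reasoned that the carbon-hydrogen bond should loosen before the nitrogen-hydrogen bond acquires strength. It expected one motion through one transition state, with no plateau.

Now I walk the path. Two conventions first. For the energies, energies are given in electronic energy at B3LYP-D3(BJ)/def2-SVP in the gas phase, unless something else is named, and a barrier is counted from the minimum at the reactant end of the path. For the bonds, by bond order is meant the Wiberg bond order in the IAO basis.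

I look at H8 while it still sits near C8. The calculation gives a point there: at 31% of the stretch of the path in which the bonds change the electronic energy at B3LYP-D3(BJ)/def2-SVP in the gas phase is 74.5 kcal/mol above the minimum at the reactant end of the path, with N7-H8 at 1.38 Å (bond order 0.21), C8-H8 at 1.23 Å (0.69).

Next I want the top. Where does it lie? The calculation finds that the transition state comes at 55% of the stretch of the path in which the bonds change. On the placement, the blind forecast that the transition state would be late does not hold: judged by how far the bond changes have come, the transition state is central.

How high is the top? The calculation gives a barrier of 83.7 kcal/mol in electronic energy above the minimum at the reactant end of the path at B3LYP-D3(BJ)/def2-SVP in the gas phase. On the same geometry it gives a barrier of 81.4 kcal/mol in electronic energy above the minimum at the reactant end of the path at ωB97M-V/def2-TZVP//B3LYP-D3(BJ)/def2-SVP in the gas phase. As for the height, the blind forecast of 72.0 kcal/mol for the barrier in electronic energy above the minimum at the reactant end of the path at B3LYP-D3(BJ)/def2-SVP in the gas phase came out 11.7 kcal/mol too low.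

Now the two bonds at the top. The calculation finds that C8-H8 and N7-H8 are about equally far along at the transition state. Along the stretch, C8-H8 is half changed at 48% of the stretch of the path in which the bonds change, and N7-H8 is half changed at 51% of that stretch. On the sequence, the blind forecast that C8-H8 would change before N7-H8 along the path stays open: the calculation does not settle it.

I move past the top and look at H8 on the nitrogen side. The calculation gives this point: at 77% of the stretch of the path in which the bonds change the electronic energy at B3LYP-D3(BJ)/def2-SVP in the gas phase is 78.3 kcal/mol above the minimum at the reactant end of the path, with N7-H8 at 1.08 Å (bond order 0.72), C8-H8 at 1.55 Å (0.15).

One question is left: how many stages does the path have? On that, the blind forecast that the path would run in one stage holds: along the path the bonds change in one stage.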